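How high is the barrier of the step `[CH2:5]=[CH2:2].C[C:4](C)=[CH:8]N>>[CH:5]#[CH:2].C[CH:4](C)[CH2:8]N`, and how far does that number differ from one level of theory to another?

At the saddle point the reacting atoms form a ring of six atoms: C4, H5, C5, C2, H2 and C8. Around this ring two bonds form, C4-H5 and C8-H2, and two bonds break, C5-H5 and C2-H2. The two hydrogens leave neighbouring carbons of `[CH2:5]=[CH2:2]` and end on neighbouring carbons of `C[C:4](C)=[CH:8]N`: H5 goes to C4, which carries the two methyl groups, and H2 goes to C8, which carries the amino group. C4-C8 drops to a single bond, which leaves `CC(C)CN`. C2-C5, a double bond in the drawn reactant, is a triple bond in the drawn product `C#C`.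

The saddle point and the minima on both sides were optimised at B3LYP-D3(BJ)/def2-SVP, and the other two levels are single points on those geometries. Three questions are open. How high is the barrier at the level of the geometries? What does each single-point level give for the barrier and for the reaction energy? How large is the shift in the barrier in each case?

Energies are given in electronic energy at B3LYP-D3(BJ)/def2-SVP in the gas phase, unless something else is named, and a barrier is counted from the separated molecules. For the level of the geometries, the calculation arrives at a barrier of 60.1 kcal/mol in electronic energy above the separated molecules at B3LYP-D3(BJ)/def2-SVP in the gas phase. The step as a whole comes with a 24.8 kcal/mol reaction energy in electronic energy between the separate, relaxed molecules of the two sides at B3LYP-D3(BJ)/def2-SVP in the gas phase.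

Now take the single points one level after the other, beginning with M06-2X/def2-TZVP. Here the saddle point stands at a barrier of 65.5 kcal/mol in electronic energy above the separated molecules at M06-2X/def2-TZVP//B3LYP-D3(BJ)/def2-SVP in the gas phase. The two sides of the step are separated by a 19.5 kcal/mol reaction energy in electronic energy between the separate, relaxed molecules of the two sides at M06-2X/def2-TZVP//B3LYP-D3(BJ)/def2-SVP in the gas phase. Set against B3LYP-D3(BJ)/def2-SVP, M06-2X/def2-TZVP//B3LYP-D3(BJ)/def2-SVP raises the barrier, counted from the separated molecules, by 5.4 kcal/mol, both in electronic energy in the gas phase.

The remaining level is ωB97M-V/def2-TZVP. The saddle point now comes out with a barrier of 65.9 kcal/mol in electronic energy above the separated molecules at ωB97M-V/def2-TZVP//B3LYP-D3(BJ)/def2-SVP in the gas phase. For the two sides the calculation has a 20.0 kcal/mol reaction energy in electronic energy between the separate, relaxed molecules of the two sides at ωB97M-V/def2-TZVP//B3LYP-D3(BJ)/def2-SVP in the gas phase. Set against B3LYP-D3(BJ)/def2-SVP, ωB97M-V/def2-TZVP//B3LYP-D3(BJ)/def2-SVP raises the barrier, counted from the separated molecules, by 5.8 kcal/mol, both in electronic energy in the gas phase.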